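In `Fc1ccccc1C[S:5][O:1][CH2:7][C:2]#[CH:9]>>Fc1ccccc1C[S@@:5]([CH:9]=[C:2]=[CH2:7])=[O:1]` the sulfur S5 carries a benzyl group whose ring holds a fluorine on the carbon next to the one bearing the benzylic methylene. The second neighbour of S5 is O1. O1 is bonded to the methylene C7, and C7 carries the alkyne C2-C9, with one terminal hydrogen on C9. The step drawn here, read from left to right, is a [2,3]-sigmatropic rearrangement of a propargylic sulfenate to an allenyl sulfoxide.

Which atoms take part, and which stay as they are? The reacting atoms are S5, O1, C7, C2 and C9. The fluorinated ring and the benzylic methylene lie outside this set, and the bonds within them stay as drawn on both sides of the arrow. In the reactant, S5 is a divalent sulfur with single bonds to O1 and to the benzylic carbon. C7 bears two hydrogens, C2 bears none, and C9 bears one.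

Which bonds change between the two structures? C9-S5 forms, and this new bond joins the two ends of the reacting chain. C7-O1 breaks. C2-C7 rises to a double bond, and O1-S5 rises to a double bond. C9-C2 is drawn as a triple bond in the reactant and as a double bond in the product.

What do the reacting atoms make at the saddle point? There, S5, O1, C7, C2 and C9 form a ring of five atoms.

What is new in the product? An allene now hangs from sulfur through C9 and ends in the methylene C7. S5 bears a doubly bonded oxygen beside the benzyl group, and the configuration at sulfur is specified in the drawing.

Barriers from the reactant at its lowest located minimum, in electronic energy, in the gas phase, on geometries optimised at B3LYP-D3(BJ)/def2-SVP. -4.2 kcal/mol: by so much this step's barrier moves from B3LYP-D3(BJ)/def2-SVP, 20.2 kcal/mol, to B3LYP-D3(BJ)/def2-TZVP, 16.0 kcal/mol. Of its class 42 steps are computed alike: for them that move has a median of -5.3 kcal/mol, and eight of ten lie between -6.0 kcal/mol and -4.3 kcal/mol: this step lies over the upper end of that span. A next step of this class computed alike: its barrier at B3LYP-D3(BJ)/def2-SVP plus the class's median, give or take 1.0 kcal/mol, is what to expect at B3LYP-D3(BJ)/def2-TZVP: it held in eight of ten or more of these steps. For this step the sum is 14.9 kcal/mol and the barrier at B3LYP-D3(BJ)/def2-TZVP 16.0 kcal/mol: 1.1 kcal/mol apart, outside the allowance; with nothing added the two barriers lie 4.2 kcal/mol apart; this step is one of the 42 steps counted.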